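Exam question: which bonds change in the step `C/[N:1]=[C:6](/N)[C@H:7](C)[C:5](C)=O>>C[N:1]1[C@:6](N)([C:5](C)=O)[C@H:7]1C`, and what correction does its barrier carry? As drawn, the reactant `C/[N:1]=[C:6](/N)[C@H:7](C)[C:5](C)=O` is an amidine that also holds a ketone: N1 bears a methyl group and is doubly bonded to C6, C6 bears an amino group and is singly bonded to C7, and C7 bears a hydrogen, a methyl group and C5, the carbonyl carbon of an acetyl group. A class here gathers steps in which the same bonds change; in this step a carbon-carbon bond forms, a carbon-nitrogen bond forms, a carbon-carbon bond breaks and a carbon-nitrogen double bond becomes a single bond; its fellow members are steps that start from one molecule, from a public data set, recomputed here. In the steps of one class the same bonds change and the same ones share an atom; the members have at most 10 non-hydrogen atoms. The reacting atoms are therefore N1, C5, C6 and C7. In the reactant the acetyl group stands on C7; in the product it stands on C6. At C7, C7-C5 breaks and C7-N1 forms, which puts N1 where the acetyl group stood. At C6, C6-C5 forms, and C6-N1 drops to a single bond. At the saddle point the reacting atoms form a ring of four atoms. The product `C[N:1]1[C@:6](N)([C:5](C)=O)[C@H:7]1C` is an aziridine, and what is new in it is the three-membered ring of N1, C6 and C7. In that ring C6 now bears the amino and acetyl groups and is a stereocentre with a drawn configuration, C7 bears its hydrogen and methyl group, and N1 bears its methyl group. The two barriers are taken from the minimum at the reactant end of the path; one level serves throughout, B3LYP-D3(BJ)/def2-SVP in the gas phase, for geometries and harmonic frequencies too; in this class one molecule passes through the saddle point. The zero-point energy is the vibrational energy left at absolute zero; the saddle point's share less the starting point's is added to the electronic barrier. This step has an electronic barrier of 91.6 kcal/mol; with zero-point energy it stands at 89.3 kcal/mol: a correction of -2.3 kcal/mol. Four in five of 99 counted steps of the class show a correction from -3.3 kcal/mol to -1.5 kcal/mol, median -2.4 kcal/mol; this step's correction lies inside that range. A margin of 0.9 kcal/mol around the electronic barrier less 2.4 kcal/mol took in at least four in five of these steps: keep it for a further step. Checked on this step itself: 89.2 kcal/mol from the rule, 89.3 kcal/mol from the calculation, a distance of 0.1 kcal/mol, inside the margin.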